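On the nitrile sulfide `CCC[C:3]#[N+:1][S-:6]` a propyl group sits on C3, N1 stands between C3 and S6, and the drawing places a formal positive charge on N1 and a formal negative charge on S6. On the alkyne `c1coc([C:4]#[CH:7])c1` a furan ring sits on C4, attached through the ring carbon next to the ring oxygen, and C7 is the terminal carbon with its hydrogen. Each reactant offers two reacting ends: C3 and S6 on one side, C4 and C7 on the other. Which end pairs with which? The drawn product `CCC[c:3]1[n:1][s:6][c:4](-c2ccco2)[cH:7]1` answers that for this step: C3, with its propyl group, is bonded to C7, and S6 is bonded to C4, the carbon that holds the furan ring. Two bonds form, C3-C7 and S6-C4, and they close the chain of C3, N1 and S6 onto the two alkyne carbons. The product is a five-membered ring of three carbons, one nitrogen and one sulfur, an isothiazole. Going round it, N1 is flanked by C3 and S6, S6 by N1 and C4, C4 by S6 and C7, and C7 by C4 and C3. C3-N1 and C7-C4 are drawn as triple bonds in the reactants and as ring bonds in the product. N1 keeps both of its neighbours, and every atom of the two reactants appears in the product. The formal charges of the nitrile sulfide are absent from the product as drawn. C7 keeps its hydrogen, and the propyl group and the furan ring come through intact as the substituents on C3 and C4.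

No structure was relaxed in a solvent: each number there rests on single points at the gas-phase geometries and is set against the gas phase; energies are electronic, at B3LYP-D3(BJ)/def2-SVP, the barrier counted from the complex of the two partners; 0.5 kcal/mol or less counts as about the same. For this step the calculation finds a barrier of 15.7 kcal/mol in the gas phase. For acetonitrile, the conductor-like model lowers the barrier by 0.5 kcal/mol; SMD lowers it by 0.9 kcal/mol: the first counts as about the same as in the gas phase. For toluene, the conductor-like model lowers the barrier by 0.2 kcal/mol; SMD lowers it by 0.3 kcal/mol: both count as about the same as in the gas phase. Acetonitrile and toluene leave the barrier about where the other does, 0.3 kcal/mol apart, both in the conductor-like model. The charges are IAO charges. The labelled atoms are C3, N1 and S6 of the nitrile sulfide and C4 and C7 of the alkyne; C3-C7 and S6-C4 form at them, and C3-N1 and C7-C4 are the two bonds drawn as triple in the reactants and as ring bonds in the product. The labelled atoms bear about as much charge, whatever its sign, at the transition state as at the reactant end of the path. Of every 100 steps computed alike whose labelled atoms bear about as much charge, signs aside, at the transition state, acetonitrile in the conductor-like model lowers the barrier in 47, leaves it about the same in 35 and raises it in 18: this step is one of the 35 with about the same barrier; in SMD acetonitrile lowers this step's barrier.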